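How high is the barrier of this step, when every source seems to quote another number for it?

Let us begin with the drawing: `C[N-:6][N+:4]#[C:5]C(F)(F)F.C1COC([C:1]#[CH:8])O1>>C[n:6]1[n:4][c:5](C(F)(F)F)[c:1](C2OCCO2)[cH:8]1`. In the first partner, a methyl group sits on N6 and a trifluoromethyl group sits on C5, with N4 between them. N6 carries the negative formal charge and N4 the positive one. In the second partner, C1 and C8 are the two ends of the triple bond: C8 carries a hydrogen, and C1 carries a ring with two oxygen atoms. The new bonds are C5-C1 and N6-C8, and they close a ring of five atoms. The step drawn here, read from left to right, is a 1,3-dipolar cycloaddition of a nitrile imine to an alkyne.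

What might one say before any calculation? The forecaster reasoned that the trifluoromethyl group would lower the dipole's empty orbital and enlarge its interaction with the alkyne's filled orbital. It reasoned that the acetal would add little activation. The forecaster judged this dipole activated and guessed its barrier from that. For the end of the path, the forecaster expected a negative reaction energy from two new sigma bonds and a new aromatic ring set against two lost pi bonds. It reasoned that the dipole's intrinsic instability would add to this.

Now we need a convention, named before any figure. The level is ωB97M-V/def2-TZVP//B3LYP-D3(BJ)/def2-SVP in the gas phase, the energies are given in electronic energy and a barrier is counted from the complex of the two partners, unless something else is named. On that footing, the calculation finds a 9.9 kcal/mol barrier in electronic energy above the complex of the two partners at ωB97M-V/def2-TZVP//B3LYP-D3(BJ)/def2-SVP in the gas phase. The blind forecast of 10.0 kcal/mol for the barrier in electronic energy above the complex of the two partners at ωB97M-V/def2-TZVP//B3LYP-D3(BJ)/def2-SVP in the gas phase came out 0.1 kcal/mol too high, which counts as a hit.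

Now change the kind of energy, one term at a time. With zero-point energy, the calculation has a 10.0 kcal/mol barrier in electronic energy with zero-point energy above the complex of the two partners at ωB97M-V/def2-TZVP//B3LYP-D3(BJ)/def2-SVP in the gas phase. Enthalpy brings a 9.0 kcal/mol barrier in enthalpy above the complex of the two partners at ωB97M-V/def2-TZVP//B3LYP-D3(BJ)/def2-SVP in the gas phase. The harmonic free energy comes next, with a 12.5 kcal/mol barrier in free energy (harmonic, 1 atm) above the complex of the two partners at ωB97M-V/def2-TZVP//B3LYP-D3(BJ)/def2-SVP in the gas phase. Treating the low modes after Grimme gives an 11.3 kcal/mol barrier in free energy (low modes after Grimme, 1 atm) above the complex of the two partners at ωB97M-V/def2-TZVP//B3LYP-D3(BJ)/def2-SVP in the gas phase.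

The standard state of a free energy is the reference pressure or concentration at which each species is counted, and for a dissolved species it is a concentration. Under the other standard state, the harmonic treatment shows a 12.5 kcal/mol barrier in free energy (harmonic, 1 M) above the complex of the two partners at ωB97M-V/def2-TZVP//B3LYP-D3(BJ)/def2-SVP in the gas phase. The Grimme treatment there shows an 11.3 kcal/mol barrier in free energy (low modes after Grimme, 1 M) above the complex of the two partners at ωB97M-V/def2-TZVP//B3LYP-D3(BJ)/def2-SVP in the gas phase.

Next, leave the geometries alone and change the method. With the saddle point and the minima on both sides kept as optimised at B3LYP-D3(BJ)/def2-SVP, the barrier in electronic energy above the complex of the two partners in the gas phase comes to 7.9 kcal/mol at B3LYP-D3(BJ)/def2-SVP, 6.8 kcal/mol at B3LYP-D3(BJ)/6-31G(d), 9.0 kcal/mol at B3LYP-D3(BJ)/def2-TZVP, 11.1 kcal/mol at ωB97X-D/def2-TZVP and 9.9 kcal/mol at ωB97M-V/def2-TZVP. Two of those steps can be read as shifts. In electronic energy in the gas phase, the change from B3LYP-D3(BJ)/def2-SVP to B3LYP-D3(BJ)/def2-TZVP//B3LYP-D3(BJ)/def2-SVP raises the barrier, counted from the complex of the two partners, by 1.1 kcal/mol. In electronic energy in the gas phase, the change from B3LYP-D3(BJ)/def2-SVP to ωB97X-D/def2-TZVP//B3LYP-D3(BJ)/def2-SVP raises the barrier, counted from the complex of the two partners, by 3.2 kcal/mol.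

Now the medium. In toluene, the barrier, counted from the complex of the two partners, moves by 0.3 kcal/mol on the way from the gas phase into a conductor-like polarizable continuum model of toluene, at B3LYP-D3(BJ)/def2-SVP, in electronic energy: the two values count as about the same. With the other toluene model, the barrier, counted from the complex of the two partners, moves by 0.5 kcal/mol on the way from the gas phase into the SMD (solvation model based on density) continuum model of toluene, at B3LYP-D3(BJ)/def2-SVP, in electronic energy: the two values count as about the same. In acetonitrile, the barrier, counted from the complex of the two partners, moves by 0.5 kcal/mol on the way from the gas phase into a conductor-like polarizable continuum model of acetonitrile, at B3LYP-D3(BJ)/def2-SVP, in electronic energy: the two values count as about the same. With the other acetonitrile model, the barrier, counted from the complex of the two partners, moves by 0.8 kcal/mol on the way from the gas phase into the SMD (solvation model based on density) continuum model of acetonitrile, at B3LYP-D3(BJ)/def2-SVP, in electronic energy: the two values count as about the same.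

Where does the step lead? The calculation records a -113.7 kcal/mol reaction energy in electronic energy between the minima at the two ends of the path at B3LYP-D3(BJ)/def2-SVP in the gas phase. It also records a -116.8 kcal/mol reaction energy in electronic energy between the minima at the two ends of the path at ωB97M-V/def2-TZVP//B3LYP-D3(BJ)/def2-SVP in the gas phase. The blind forecast of -68.0 kcal/mol for the reaction energy in electronic energy between the minima at the two ends of the path at ωB97M-V/def2-TZVP//B3LYP-D3(BJ)/def2-SVP in the gas phase came out 48.8 kcal/mol too high.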